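The difluoromethyl member: `FC(F)[C:9]#[N+:5][S-:3].COC[CH:7]=[C:1](C)C>>COC[C@H:7]1[C:9](C(F)F)=[N:5][S:3][C:1]1(C)C`

The hydrogen member: `[CH:9]#[N+:5][S-:3].COC[CH:7]=[C:1](C)C>>COC[C@H:7]1[CH:9]=[N:5][S:3][C:1]1(C)C`

Taken from left to right as drawn, the one reaction is a 1,3-dipolar cycloaddition of a nitrile sulfide to an alkene and so is the other.

Same in both: the alkene on the left-hand side, its double bond between C7 and C1, with C7 carrying one hydrogen and a methoxymethyl chain and C1 carrying two methyl groups. Its partner on the left is a nitrile sulfide, the chain C9, N5, S3, with a triple bond C9-N5, a positive formal charge on N5 and a negative one on S3. Each right-hand side is one molecule, a five-membered ring. The ring atoms are C1, S3, N5, C9 and C7. In both members two new bonds stand on the right: C9-C7 forms and S3-C1 forms. C7-C1 drops to a single bond. C9-N5, triple on the left, is a double bond on the right, and the formal charges on N5 and S3 are gone. The one changed group is the substituent on C9: the difluoromethyl member has a difluoromethyl group there, the hydrogen member a hydrogen. C9 is an atom whose bonds change, so the group sits directly on a reacting atom on both sides: on the left at the carbon end of the nitrile sulfide, on the right on the ring carbon between N5 and C7.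

Lower means further towards the negative; at 1.0 kcal/mol or less apart, two reaction energies are too close to call; a reaction energy is, for both members, the difference between the separate, relaxed molecules of the two sides, left-hand side subtracted from right-hand side; neither the level nor the medium changes: each number is a reaction energy at B3LYP-D3(BJ)/def2-SVP in the gas phase; the four numbers rest on the structures optimised at B3LYP-D3(BJ)/def2-SVP, on which the harmonic frequencies are computed at the same level; free energy is meant at 298.15 K, with each molecule as an ideal gas at 1 atm; two molecules end as one in both reactions: translation and rotation are given up for vibration, a loss of entropy that the free energy counts and the electronic energy does not.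

The difluoromethyl member's reaction energy in electronic energy amounts to -55.7 kcal/mol, the hydrogen member's to -47.2 kcal/mol; the difluoromethyl member's reaction energy is the lower of the two, by 8.5 kcal/mol.

Taken in free energy, the reaction energy is -35.8 kcal/mol in the difluoromethyl member's case and -29.4 kcal/mol in the hydrogen member's: a difference of 6.4 kcal/mol, and the difluoromethyl member lies lower.

The difference, the hydrogen member's reaction energy less the difluoromethyl member's, is itself a reaction energy: that of a formal exchange, the hydrogen member's reaction run forwards and the difluoromethyl member's run backwards.

As the kind of energy changes, the difluoromethyl member's reaction energy shifts by +19.9 kcal/mol, the hydrogen member's by +17.8 kcal/mol; that takes the difference from +8.5 kcal/mol to +6.4 kcal/mol: a change of 2.1 kcal/mol.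

From 621 reactions of this class 1,131 pairs were formed and counted: signs aside, the median is 17.4 kcal/mol for a reaction energy's shift and 0.7 kcal/mol for a difference's change, and 1.4 kcal/mol bounds the change in eight pairs out of ten; for the 879 pairs that can be ranked in electronic energy, the ranking in free energy is the same in 802, reversed in none and too close to call in 77; that count includes this pair.

For one more pair from the class, the difference in free energy can be put equal to the one in electronic energy, a rule that is off by 1.4 kcal/mol or less eight times out of ten; in 802 of the 879 ranked pairs the lower member stays the same; single reaction energies are shifted at least twice as much, 17.4 kcal/mol against 0.7 kcal/mol in the median; agreement between the two settings is counted; the accuracy of the harmonic treatment is a separate matter.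

Carried over unchanged, this pair's difference would be off by 2.1 kcal/mol, outside the 1.4 kcal/mol allowed; the difluoromethyl member stays the lower member, in electronic energy and in free energy.

How often such an estimate holds was counted on some computed cases of the class; for further cases it may hold less often.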